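The job, in `[H]/N=[CH:7]\[C:5](=O)O.N[C:4](N)=[CH2:2]>>[H]/N=[CH:7]\[C:4](N)(N)[CH2:2][C:5](=O)O`, is to make C5-C2 and C7-C4 and to break C5-C7, while C4-C2 drops to a single bond. The steps of its class are taken from two public data sets and computed anew: those in which the same pattern of bonds between the same elements forms, breaks and changes in order.

Now the partners, one at a time. One partner, `[H]/N=[CH:7]\[C:5](=O)O`, has two carbons. C5 is the carbon of a carboxylic acid group, with a carbonyl oxygen and a hydroxyl group on it. C7 is an imine carbon: it carries one hydrogen and a double bond to a nitrogen, and that nitrogen carries one hydrogen. The single bond C5-C7 joins the acid carbon straight to the imine carbon, and it breaks in this step. The other partner, `N[C:4](N)=[CH2:2]`, is a two-carbon alkene. C2 is a methylene end with two hydrogens. C4 carries two amino groups and has no hydrogen of its own. C2 and C4 are joined by the double bond, the one multiple bond in that molecule.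

The oxygens of the acid group, the amino groups and the imine double bond all come through the step as drawn. Read it the way you read a disconnection on a route: the acid carbon and the imine carbon part company, and the two ends of the alkene take them up. C5 goes to the methylene end C2, and C7 goes to the diamino carbon C4. At the saddle point the reacting atoms C2, C4, C5 and C7 form a ring of four atoms. In the product, `[H]/N=[CH:7]\[C:4](N)(N)[CH2:2][C:5](=O)O`, C4 is a saturated carbon bearing its two amino groups, the imine carbon C7 and the methylene carbon C2, and the acid group now sits on C2.

Electronic energies in the gas phase, barriers from the separated molecules; both levels on geometries from B3LYP-D3(BJ)/def2-SVP. At B3LYP/def2-SVP this step's barrier is 44.0 kcal/mol, at B3LYP-D3(BJ)/def2-SVP 36.4 kcal/mol: a move by -7.6 kcal/mol. For that change the class's median is -7.1 kcal/mol over 189 steps computed alike; eight of ten lie between -8.6 kcal/mol and -5.6 kcal/mol; this step lies inside that span. Add the class's median to a barrier at B3LYP/def2-SVP: in eight of ten or more of these steps the sum lay within 1.5 kcal/mol of the barrier at B3LYP-D3(BJ)/def2-SVP; on a next step of the class allow for as much. For this step too the sum came within the allowance: 36.9 kcal/mol, 0.5 kcal/mol from its barrier at B3LYP-D3(BJ)/def2-SVP; with nothing added the two barriers lie 7.6 kcal/mol apart; this step is one of the 189 steps counted.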